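The reactant `CC(=O)O/[CH:9]=[CH:2]\[O:1][CH2:5][CH:6]=[CH2:3]` is an allyl vinyl ether. O1 links the vinyl carbon C2 to the allylic methylene C5, and C5 is joined through C6 to the terminal methylene C3. The other vinyl carbon, C9, carries an acetoxy group, which stands across the double bond from O1 in the cis arrangement as drawn. In the product `CC(=O)O[C@H:9]([CH2:3][CH:6]=[CH2:5])[CH:2]=[O:1]` the same acetoxy group sits on a carbon with four different neighbours, next to an aldehyde built from C2 and O1. Read from the two drawings, C9-C3 forms and O1-C5 breaks. C2-O1 rises to a double bond and so does C5-C6. C9-C2 drops to a single bond, and so does C6-C3. The six reacting atoms close a ring at the transition state, and the path treated here is the chair.

What would one anticipate from these drawings alone? The forecaster reasoned that a cyclic shift through one ring-shaped transition state should leave no room for an intermediate. It expected the vinyl ether part to take on some enolate character as the carbon-oxygen bond loosened, and it expected the allyl part to become somewhat cationic. The forecaster concluded that cleavage should therefore run in front of carbon-carbon bond making. The forecaster judged the two bonds to be of like strength, so it expected a transition state that is neither early nor late. For the height of the climb, the forecaster thought the acetoxy group should have opposing effects that leave a value close to the parent rearrangement. It expected the extra polarisation and the stability of the aldehyde to pull that value down slightly.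

Two conventions come before the numbers. For the energies, what follows is electronic energy at B3LYP-D3(BJ)/def2-SVP in the gas phase wherever nothing else is named, with each barrier counted from the minimum at the reactant end of the path. For the bonds, by bond order is meant the Wiberg bond order in the IAO basis.

The place to look on the way up is the pair of bonds that join the two three-atom parts of the ring, at the top of the profile: 40% into the stretch of the path in which the bonds change, the electronic energy at B3LYP-D3(BJ)/def2-SVP in the gas phase stands at 24.0 kcal/mol above the minimum at the reactant end of the path; C9-C3 is 2.38 Å long (bond order 0.28), O1-C5 is 1.97 Å long (0.40). This top is a 24.0 kcal/mol barrier in electronic energy above the minimum at the reactant end of the path at B3LYP-D3(BJ)/def2-SVP in the gas phase. On the same geometries the second method yields a 29.6 kcal/mol barrier in electronic energy above the minimum at the reactant end of the path at ωB97M-V/def2-TZVP//B3LYP-D3(BJ)/def2-SVP in the gas phase. As to the height, the blind forecast of 27.0 kcal/mol for the barrier in electronic energy above the minimum at the reactant end of the path at B3LYP-D3(BJ)/def2-SVP in the gas phase lies 3.0 kcal/mol over the calculated value.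

Where does the top lie among the bond changes? The blind forecast that the transition state would be central holds: judged by how far the bond changes have come, the transition state is central.

Past the top the same two bonds remain the ones to watch, now on the descent toward the aldehyde: 77% into the stretch of the path in which the bonds change, the electronic energy at B3LYP-D3(BJ)/def2-SVP in the gas phase stands at 9.9 kcal/mol above the minimum at the reactant end of the path; C9-C3 is 1.93 Å long (bond order 0.72), O1-C5 is 2.32 Å long (0.09).

Now the sequence. The blind forecast that O1-C5 would change before C9-C3 along the path holds: along the path C9-C3 lags behind O1-C5.

What remains is the overall form of the profile between the two minima, and here the forecast that the path would run in one stage holds: the path runs in one stage.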